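Notes to self on `C[C:4]1=[C:2]([CH:3]=[O:7])[N:6]1[C:8]#N>>C[C:4]1=[N:6][C:2]/1=[CH:3]\[O:7][C:8]#N`. On seeing the structures, the forecaster thought of a cyano group hopping from the ring nitrogen to the formyl oxygen. What the drawing says is this. In `C[C:4]1=[C:2]([CH:3]=[O:7])[N:6]1[C:8]#N` a three-membered ring holds N6, C2 and C4. The cyano carbon C8 hangs on N6, the formyl group C3-O7 hangs on C2, and C4 carries a methyl group. In `C[C:4]1=[N:6][C:2]/1=[CH:3]\[O:7][C:8]#N` C8 is bonded to O7. O7-C8 forms and N6-C8 breaks. The double bonds move round as well: C4-N6 rises to a double bond, C4-C2 drops to a single bond, C2-C3 rises to a double bond, C3-O7 drops to a single bond.

Now the forecast, kept short. The forecaster reasoned that the reactant ring pays an electronic penalty for having the nitrogen lone pair next to the ring double bond. It reasoned that the product ring would shed this penalty and would add conjugation with the new exocyclic double bond. From this the forecaster inferred a strong push toward the product, so it expected a barrier below what a cyano transfer between heteroatoms would normally need. The forecaster argued that the cyano carbon could carry partial bonds to both heteroatoms while its own multiple bond took up charge. It pictured N6 as a willing leaving site and expected O7 to be a fair nucleophile. With the push toward product in mind, the forecaster expected an early transition state. The breaking bond should then be stretched only somewhat, and the forming bond should still be long. The old bond was expected to be the shorter of the two at the saddle point.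

On to the calculation, geometry to begin with. As a reference for the old bond, the optimised structure has an N6-C8 distance of 1.36 Å at the reactant end of the path. At the saddle point the same contact stands at an N6-C8 distance of 1.62 Å at the transition state. The forecast of 1.85 Å for N6-C8 came out 0.23 Å too long. The new bond is the next thing to look at, and the saddle point shows an O7-C8 distance of 1.56 Å. For that contact, the forecast of 2.00 Å for O7-C8 came out 0.44 Å too long. The guess that the old bond would be the shorter at the saddle point does not hold: the shorter one is the new bond. Where this bond ends up is an O7-C8 distance of 1.29 Å at the product end of the path.

Next question: how far along is the bonding? A convention to fix here: by bond order is meant the Wiberg bond order in the IAO basis, by charge the IAO charge, at B3LYP-D3(BJ)/def2-SVP. The computed values are a bond order of 0.72 for O7-C8 at the transition state and a bond order of 0.69 for N6-C8. In terms of progress, O7-C8 has covered 61% of the way to its product bond order, and N6-C8 has covered 40% of the way to its product bond order. On average the two forming and breaking bonds stand at 51% of their change in bond order. The ring and side chain at the same point show a bond order of 1.33 for C4-N6, a bond order of 1.29 for C4-C2 and a bond order of 1.48 for C2-C3. The former carbonyl has a bond order of 1.27 for C3-O7. As for the shape of the path, the path has a single stage. Regarding position on the path, the blind forecast that the transition state would be early does not hold: this is a central transition state.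

Finally the energies. Convention: what follows is electronic energy at ωB97M-V/def2-TZVP on geometries from B3LYP-D3(BJ)/def2-SVP in the gas phase wherever nothing else is named, with each barrier counted from the minimum at the reactant end of the path. End to end, the step comes with a -3.6 kcal/mol reaction energy in electronic energy between the minima at the two ends of the path at ωB97M-V/def2-TZVP//B3LYP-D3(BJ)/def2-SVP in the gas phase. The climb comes out as a barrier of 57.4 kcal/mol in electronic energy above the minimum at the reactant end of the path at ωB97M-V/def2-TZVP//B3LYP-D3(BJ)/def2-SVP in the gas phase. Against that number, the blind forecast of 17.0 kcal/mol for the barrier in electronic energy above the minimum at the reactant end of the path at ωB97M-V/def2-TZVP//B3LYP-D3(BJ)/def2-SVP in the gas phase came out 40.4 kcal/mol too low.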